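Student: Which bonds change in the step below, and what should I allow for on the barrier of the next step like it?

Tutor: Start with what sits on the reacting atoms in the reaction as drawn: `C[SiH:9](C)[O:1]/[CH:2]=[CH:4]\[C:6](c1ccncc1)=[O:3]>>C[SiH:9](C)[O:3]/[C:6](c1ccncc1)=[CH:4]\[CH:2]=[O:1]`. The step drawn here, read from left to right, is a 1,5-shift of a silyl group between the two oxygens of a silyl enol ether of a 1,3-dicarbonyl compound.

The reactant, `C[SiH:9](C)[O:1]/[CH:2]=[CH:4]\[C:6](=[O:3])c1ccncc1`, carries a dimethylsilyl group on O1: Si9 bears two methyl groups and one hydrogen, and its fourth bond runs to O1. O1 is joined to C2, a carbon with one hydrogen, and C2 is double-bonded to C4, which also bears one hydrogen. C4 is joined to C6, the carbonyl carbon of a ketone. C6 is double-bonded to O3 and bears a pyridine ring, attached through the ring carbon opposite the ring nitrogen. This ring has six atoms as drawn, and it is the same ring on both sides of the arrow.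

Read along the labels and you have a chain of five atoms, O1, C2, C4, C6 and O3, with an oxygen at each end and Si9 on O1. Six bonds change. At silicon, O1-Si9 breaks and O3-Si9 forms. Along the chain, C2-O1 rises to a double bond, C4-C2 drops to a single bond, C6-C4 rises to a double bond, and O3-C6 drops to a single bond.

In the product, `C[SiH:9](C)[O:3]/[C:6](=[CH:4]\[CH:2]=[O:1])c1ccncc1`, C2 is an aldehyde carbon, and C6 bears the silylated oxygen O3 beside the pyridine ring.

Barriers from the reactant at its lowest located minimum, in electronic energy, in the gas phase, on geometries optimised at B3LYP-D3(BJ)/def2-SVP. This step's barrier is 7.8 kcal/mol at B3LYP-D3(BJ)/def2-SVP and 7.9 kcal/mol at ωB97M-V/def2-TZVP: it moves by +0.1 kcal/mol. In its class, 49 steps computed alike, the same change comes to +0.1 kcal/mol in the median and to between -0.5 kcal/mol and +0.5 kcal/mol in eight of ten: this step lies inside that span. A small median move, +0.1 kcal/mol: on a next step of this class computed alike allow for 0.6 kcal/mol around the barrier at B3LYP-D3(BJ)/def2-SVP with the median added: so near the sum came to the barrier at ωB97M-V/def2-TZVP in eight of ten or more of these steps. For this step the sum is 7.9 kcal/mol and the barrier at ωB97M-V/def2-TZVP 7.9 kcal/mol: 0.0 kcal/mol apart, within the allowance.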